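`CC(C)/[CH:1]=[S+:4]/[O-:3].FC(F)(F)C(F)(F)[CH:2]=[CH2:8]`

An isopropyl group and one hydrogen sit on C1 of the sulfine, and a pentafluoroethyl group and one hydrogen sit on C2 of the alkene, in `CC(C)/[CH:1]=[S+:4]/[O-:3].FC(F)(F)C(F)(F)[CH:2]=[CH2:8]>>CC(C)[C@H:1]1[S:4][O:3][CH2:8][C@H:2]1C(F)(F)C(F)(F)F`. As drawn, from left to right, this step is a 1,3-dipolar cycloaddition of a sulfine (a thiocarbonyl oxide) to an alkene. This sulfine has two forms, and this step starts from the one with the larger group on carbon across from the oxygen; its barrier and reaction energy count from that form alone. In the sulfine, C1 is joined to S4 by a double bond and S4 is joined to O3 by a single bond, with S4 in the middle of the three-atom chain. S4 carries a formal positive charge and O3 a formal negative charge. In the alkene, C2 is joined by a double bond to C8, a methylene end that bears two hydrogens. The five fluorine atoms of the pentafluoroethyl group stand on its two carbons, and the carbon attached to C2 bears two of them. Two bonds form: C1-C2 joins the substituted carbon of the alkene to the isopropyl-bearing carbon of the sulfine, and O3-C8 joins the oxygen to the methylene end. C1-S4 drops to a single bond, and C2-C8 drops to a single bond. S4 and O3 carry no formal charge in the product. At the saddle point the reacting atoms form a ring of five atoms, and its shape is endo. The product `CC(C)[C@H:1]1[S:4][O:3][CH2:8][C@H:2]1C(F)(F)C(F)(F)F` is a saturated ring of five atoms, in the order C1, S4, O3, C8, C2, in which sulfur and oxygen are neighbours. C1 and C2 are neighbouring stereocentres, and the drawing gives each a defined configuration. Each barrier stands above the separated molecules; barriers are told in electronic energy, at B3LYP-D3(BJ)/def2-SVP; a solvent model enters by single points alone, on the geometries optimised in the gas phase. The barrier of this step is 5.7 kcal/mol in the gas phase, 8.7 kcal/mol in a conductor-like polarizable continuum model of acetonitrile; the shift with the change of medium is +3.0 kcal/mol. Among the steps counted for the class, 492 in all, the median shift of the barrier is +2.5 kcal/mol; eight of ten lie between +1.2 kcal/mol and +3.6 kcal/mol; this step belongs to those counted and lies within that span. Turning to a further step of this class, the class's rule gives that step's barrier in the conductor-like model of acetonitrile as the one in the gas phase plus 2.5 kcal/mol; the margin on that is 1.3 kcal/mol (so far does the span reach from its median); no error of a continuum model is in that margin, only the spread of the shift; the margin of this class is larger than half of its median shift (1.3 kcal/mol against 2.5 kcal/mol): in eight of ten counted steps the barrier shifts the same way, by +1.2 kcal/mol at one end and +3.6 kcal/mol at the other. With this step's own numbers the rule reads 5.7 kcal/mol plus 2.5 kcal/mol, or 8.2 kcal/mol; computed in the conductor-like model of acetonitrile, the barrier is 8.7 kcal/mol; the two lie 0.5 kcal/mol apart, inside the margin; had nothing been added, 3.0 kcal/mol would lie between the two. Oxidised sulfur needs a larger basis than def2-SVP. On the same geometries the more reliable ωB97M-V/def2-TZVP gives this step a gas-phase barrier of 18.9 kcal/mol.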